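How high is the barrier of this step, when one saddle point seems to carry several numbers?

Start with the structures as drawn: `COC(=O)[C:9]1=[CH:7]C[CH:3]=[CH:6]1.FC(F)C[CH:4]=[O:5]>>COC(=O)[C:9]1=[CH:6][C@@H:3]2C[C@H:7]1[O:5][C@H:4]2CC(F)F`. The ester group sits on C9, in a five-membered ring where a methylene links C7 and C3. In the aldehyde, C4 carries the difluoroethyl side chain and a double bond to O5. C3-C4 and C7-O5 are the two bonds that form. C9-C7 drops to a single bond, C3-C6 drops to a single bond, C4-O5 drops to a single bond, and C6-C9 rises to a double bond. As drawn, from left to right, this step is a hetero-Diels-Alder reaction of a diene with a heterodienophile. On this exo path the reacting atoms form a ring of six atoms.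

What could one say before any calculation? The forecaster reasoned that the carbon-oxygen pi bond is strong and polar. It argued that addition across that bond demands a polarised transition state. The forecaster thought that the ester group lowers the nucleophilicity of the ring, and it judged the aldehyde to be electron-poor as well. Mismatched partners should gain no strong donor-acceptor stabilisation, and the forecaster concluded that the barrier should be high. For the overall energy, the forecaster reasoned that two sigma bonds replacing two pi bonds is favourable, but it thought that losing the strong carbonyl bond should give back some of that gain.

Now for the calculation. Energies are given in electronic energy at ωB97M-V/def2-TZVP//B3LYP-D3(BJ)/def2-SVP in the gas phase and a barrier is counted from the separated molecules, unless something else is named. On that footing the step needs a barrier that comes to 19.2 kcal/mol in electronic energy above the separated molecules at ωB97M-V/def2-TZVP//B3LYP-D3(BJ)/def2-SVP in the gas phase. The blind forecast of 26.0 kcal/mol for the barrier in electronic energy above the separated molecules at ωB97M-V/def2-TZVP//B3LYP-D3(BJ)/def2-SVP in the gas phase proved 6.8 kcal/mol too high.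

Now we can walk through the kinds of energy. Next on the ladder stands a barrier that comes to 21.5 kcal/mol in electronic energy with zero-point energy above the separated molecules at ωB97M-V/def2-TZVP//B3LYP-D3(BJ)/def2-SVP in the gas phase. The enthalpy of activation is the difference in enthalpy between the transition state and the starting point, which adds vibrational and thermal terms to the electronic energy. Here the calculation has a barrier that comes to 20.7 kcal/mol in enthalpy above the separated molecules at ωB97M-V/def2-TZVP//B3LYP-D3(BJ)/def2-SVP in the gas phase. Free energy comes next, with a barrier that comes to 34.7 kcal/mol in free energy (harmonic, 1 atm) above the separated molecules at ωB97M-V/def2-TZVP//B3LYP-D3(BJ)/def2-SVP in the gas phase. A different treatment of the low modes leads to a barrier that comes to 35.7 kcal/mol in free energy (low modes after Grimme, 1 atm) above the separated molecules at ωB97M-V/def2-TZVP//B3LYP-D3(BJ)/def2-SVP in the gas phase. The standard state is the last switch, and the harmonic treatment then shows a barrier that comes to 32.8 kcal/mol in free energy (harmonic, 1 M) above the separated molecules at ωB97M-V/def2-TZVP//B3LYP-D3(BJ)/def2-SVP in the gas phase. The low-mode treatment shows a barrier that comes to 33.8 kcal/mol in free energy (low modes after Grimme, 1 M) above the separated molecules at ωB97M-V/def2-TZVP//B3LYP-D3(BJ)/def2-SVP in the gas phase.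

Every count up to here began at the separated molecules. The two partners also form a complex, and from that minimum the climb is a barrier that comes to 26.1 kcal/mol in electronic energy above the complex of the two partners at ωB97M-V/def2-TZVP//B3LYP-D3(BJ)/def2-SVP in the gas phase. The same complex serves as zero for a barrier that comes to 29.9 kcal/mol in free energy (harmonic, 1 M) above the complex of the two partners at ωB97M-V/def2-TZVP//B3LYP-D3(BJ)/def2-SVP in the gas phase. The gap between the two zeros can also be stated directly: counted from the complex of the two partners the barrier in electronic energy at B3LYP-D3(BJ)/def2-SVP in the gas phase is 9.3 kcal/mol higher than counted from the separated molecules. One caution: in a basis of this size each partner borrows the other's basis functions once the two are close, which lowers the complex and the transition state by a few kcal/mol against the separated molecules (basis-set superposition).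

Where does the step lead? The path ends with a reaction energy of -7.3 kcal/mol in electronic energy between the minima at the two ends of the path at ωB97M-V/def2-TZVP//B3LYP-D3(BJ)/def2-SVP in the gas phase. The same two minima show a reaction energy of -2.8 kcal/mol in electronic energy between the minima at the two ends of the path at B3LYP-D3(BJ)/def2-SVP in the gas phase. The separated molecules show a reaction energy of -14.2 kcal/mol in electronic energy between the separate, relaxed molecules of the two sides at ωB97M-V/def2-TZVP//B3LYP-D3(BJ)/def2-SVP in the gas phase. The blind forecast of -12.0 kcal/mol for the reaction energy in electronic energy between the separate, relaxed molecules of the two sides at ωB97M-V/def2-TZVP//B3LYP-D3(BJ)/def2-SVP in the gas phase proved 2.2 kcal/mol too high.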